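`C[C@:3]1([C:6](=O)C(F)(F)F)[CH:4]=[CH:5][CH:8]=[CH:1]1`

Start with the bond to be made and the bond to be broken, C6-C4 and C6-C3, and find both in the reaction as drawn: `C[C@:3]1([C:6](=O)C(F)(F)F)[CH:4]=[CH:5][CH:8]=[CH:1]1>>C[C:3]1=[CH:1][CH:8]=[CH:5][C@@H:4]1[C:6](=O)C(F)(F)F`. The step drawn here, read from left to right, is a [1,5]-sigmatropic shift of an acyl group around a cyclopentadiene ring.

What are you looking at on the left? A five-membered ring of carbon atoms, which you can walk as C3, C4, C5, C8, C1 and back to C3. Where are its double bonds? They are drawn at C4-C5 and C8-C1, and the single bond C5-C8 links them. C3 is the one saturated ring atom. It bears no hydrogen; its four neighbours are C4, C1, the carbon of a methyl group and C6. C6 is the carbonyl carbon of a trifluoroacetyl group, so it carries a doubly bonded oxygen and a trifluoromethyl group. C4, C5, C8 and C1 bear one hydrogen each.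

Now follow the acyl group. Which atom receives it? C4, the ring neighbour of C3. C6-C3 breaks and C6-C4 forms, with the rest of the acyl group unchanged as drawn. What must the ring do in the same step? C4-C5 drops to a single bond, and so does C8-C1. C5-C8 rises to a double bond, and so does C3-C1. No hydrogen changes its atom, and the methyl group stays on C3.

What is new in the product? The five-membered ring now has its double bonds at C3-C1 and C5-C8. C3 is a doubly bonded ring carbon bearing the methyl group, and C4 is the saturated ring atom, bearing its hydrogen and the trifluoroacetyl group.

Geometries from B3LYP-D3(BJ)/def2-SVP; on them electronic energies in the gas phase, barriers from the reactant at its lowest located minimum. From B3LYP-D3(BJ)/def2-SVP to B3LYP-D3(BJ)/def2-TZVP this step's barrier goes from 21.4 kcal/mol to 22.2 kcal/mol: by +0.8 kcal/mol. In its class, 60 steps computed alike, the same change comes to +0.3 kcal/mol in the median and to between -0.4 kcal/mol and +1.1 kcal/mol in eight of ten: this step lies inside that span. A small median move, +0.3 kcal/mol: on a next step of this class computed alike allow for 0.8 kcal/mol around the barrier at B3LYP-D3(BJ)/def2-SVP with the median added: so near the sum came to the barrier at B3LYP-D3(BJ)/def2-TZVP in eight of ten or more of these steps. For this step the sum is 21.7 kcal/mol and the barrier at B3LYP-D3(BJ)/def2-TZVP 22.2 kcal/mol: 0.5 kcal/mol apart, within the allowance.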